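Let us begin with what the forecaster could see: two structures, the bonds that change, the level, the medium and the question. It saw no number of the calculation. We put that reaction on the board: `CCOC(=O)[C:8]#[N+:9][S-:7].C[C:5](C)=[CH:2]C=O>>CCOC(=O)[C:8]1=[N:9][S:7][C:5](C)(C)[C@H:2]1C=O`.

The step drawn here, read from left to right, is a 1,3-dipolar cycloaddition of a nitrile sulfide to an alkene.

Partner A is `CCOC(=O)[C:8]#[N+:9][S-:7]`, which bears S7, C8 and N9, and partner B is `C[C:5](C)=[CH:2]C=O`, which bears C2 and C5.

Let us read the drawing slowly. S7 stands at the end of the dipole with its formal negative charge, N9 carries the formal positive charge, and C8 bears the ester group. C2 carries the aldehyde group and one hydrogen, and C5 bears two methyl groups. C8-C2 and S7-C5 are the two new bonds, C2-C5 drops to a single bond, and C8-N9 drops from a triple to a double bond. The product is a five-membered ring with one nitrogen and one sulfur in it.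

What can a reader of these structures reason from that? The forecaster reasoned that a large atom like sulfur would form an intrinsically long bond. It expected the two methyl groups on C5 to hold the sulfur-carbon contact back. So the forecaster judged that C8-C2 would be the shorter contact at the transition state and that S7-C5 would be the longer. For the barrier, the forecaster reasoned that the ester group and the aldehyde group would leave both partners electron-poor. It expected a weakened frontier-orbital match and a barrier raised somewhat. It also expected the loss of translational and rotational entropy to add a free-energy cost as two molecules come together. Finally, the forecaster pictured the forming bonds as still long and the ring as unclosed, and it concluded that the transition state would sit early.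

Now we turn to the calculation, and we start with geometry. Between the two sides, the path runs in one stage, through a saddle point with a single imaginary frequency of 330i cm-1. The optimised structure of that saddle point has C8-C2 at 2.26 Å at the transition state.

The forecast of 2.20 Å for C8-C2 came out 0.06 Å too short, which counts as a hit.

On the sulfur side of the ring we write down S7-C5 at 2.73 Å.

The forecast of 2.55 Å for S7-C5 came out 0.18 Å too short.

For scale, we add C8-C2 at 1.52 Å at the product end of the path and S7-C5 at 1.89 Å. Now we follow the motion of the saddle point on the board: C8-C2 makes up 69% of the stretching of the two forming bonds in the imaginary mode, and S7-C5 makes up 31% of the stretching of the two forming bonds in the imaginary mode.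

Our next question needs a convention: charges are IAO charges and bond orders are Wiberg bond orders in the IAO basis, at B3LYP-D3(BJ)/def2-SVP. The new bonds stand at a bond order of 0.27 for C8-C2 at the transition state and a bond order of 0.26 for S7-C5. The partners' own bonds carry a bond order of 2.12 for C8-N9 and a bond order of 1.48 for C2-C5. Putting these on a common scale, the two forming bonds have made 27% of their change in bond order on average, and the calculation assigns a synchronicity of 0.98 at the transition state. As for the position of the saddle point, the blind forecast that the transition state would be early holds: the saddle point is early.

Next we ask where the charge sits, and the calculation places a net charge of 0.01 e on partner A at the transition state and a net charge of -0.01 e on partner B at the transition state.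

That leaves the energies, and they need a footing: unless something else is named, an energy here is a free energy (low modes after Grimme, 1 atm) at ωB97M-V/def2-TZVP on geometries from B3LYP-D3(BJ)/def2-SVP in the gas phase, and a barrier is counted from the separated molecules. We look at the orbitals of the two partners, where the gap from the HOMO of partner A to the LUMO of partner B at B3LYP-D3(BJ)/def2-SVP, 4.7 eV, is larger than the gap from the HOMO of partner B to the LUMO of partner A at B3LYP-D3(BJ)/def2-SVP, 4.4 eV. Bringing each partner to its saddle-point shape has a price, and the electronic distortion energy of partner B at B3LYP-D3(BJ)/def2-SVP in the gas phase, 7.1 kcal/mol, is smaller than that of partner A, 14.5 kcal/mol. Against that price we write an electronic interaction energy of -18.5 kcal/mol between the two distorted partners at the transition state at B3LYP-D3(BJ)/def2-SVP in the gas phase. The step as a whole comes with a reaction energy in free energy (low modes after Grimme, 1 atm) between the separate, relaxed molecules of the two sides at ωB97M-V/def2-TZVP//B3LYP-D3(BJ)/def2-SVP in the gas phase that comes to -34.6 kcal/mol. For the climb itself, the calculation first offers a 3.2 kcal/mol barrier in electronic energy above the separated molecules at B3LYP-D3(BJ)/def2-SVP in the gas phase. The figure we came for is a 22.4 kcal/mol barrier in free energy (low modes after Grimme, 1 atm) above the separated molecules at ωB97M-V/def2-TZVP//B3LYP-D3(BJ)/def2-SVP in the gas phase.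

The blind forecast of 27.0 kcal/mol for the barrier in free energy (low modes after Grimme, 1 atm) above the separated molecules at ωB97M-V/def2-TZVP//B3LYP-D3(BJ)/def2-SVP in the gas phase came out 4.6 kcal/mol too high.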